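Student: For `c1ccc(N2CCN(Cc3cc(ccc3O)C[N:7](C3(CCCC3)c3c(F)cccc3)CCC[CH2:6][Br:4])CC2)cc1>>Fc1c(C2([N+:7]3(Cc4ccc(c(CN5CCN(CC5)c5ccccc5)c4)O)CCC[CH2:6]3)CCCC2)cccc1.[Br-:4]`, how high is the barrier, and how long are the two changing bonds at the transition state?

Tutor: Seeing only these structures, the forecaster reasoned that a neutral molecule would turn into a separated cation and anion. In kind, the step is a ring closure in which an amine drives out bromide from its own chain. The forecaster pictured N7 attacking C6 from the back, with a five-membered ring closing as bromide left. It reasoned that the separation of charge would govern the energy in the gas phase. The forecaster expected the transition state to carry that separation, with nothing around it to ease the charges. It thought this cost should weigh on the barrier even with a good leaving group on a primary carbon.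

Smaller terms should then adjust the estimate. The forecaster argued that the four-carbon chain should force the line through N7, C6 and Br4 to bend somewhat. It expected a further cost from the groups on N7 having to pinch together as that nitrogen became four-coordinate. Some relief should come from the large polarisable framework, and perhaps from weak contacts between the departing bromide and nearby hydrogens. The forecaster reasoned that the reactant should fold with little penalty. It concluded that these costs and reliefs gave one estimate for the barrier.

The forecaster turned next to the geometry. It reasoned that bromide would have to leave far enough for the charge to develop. It expected C6-Br4 to be stretched well beyond its normal length. It expected N7-C6 to be fairly short, though clearly longer than the finished bond. The forecaster argued that the groups on N7 should keep that distance from being any shorter.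

Now let us turn to the calculation. OrbMol v2 (a neural network potential) provided both energies and geometries. Barriers count from the minimum on the reactant side, as gas-phase electronic energy. In the calculation, the step carries a barrier of 26.4 kcal/mol. The blind guess of 25.0 kcal/mol for the barrier proved 1.4 kcal/mol too low. For the step as a whole, there is a 5.8 kcal/mol reaction energy, from the first minimum to the last, the products staying together as an ion pair. The path started from one initial conformer.

Next come the two bonds. Bond orders are of Wiberg's kind, computed with GFN2-xTB. The two changing bonds show N7-C6 with a bond order of 0.30 in the transition state and C6-Br4 with a bond order of 0.57. On the leaving side, the optimised structures have a C6-Br4 separation of 1.96 Å at the reactant end of the path and C6-Br4 measuring 2.47 Å in the transition structure. The guess of 2.55 Å for C6-Br4 turned out 0.08 Å too long. The new ring bond has N7-C6 of length 1.52 Å at the end of the path and N7-C6 measuring 2.08 Å in the transition structure. The guess of 2.10 Å for N7-C6 proved 0.02 Å too long. The potential was built to copy ωB97M-V with def2-TZVPD. The reaction energy is uphill only because nothing solvates the ions in the gas phase: in a polar solvent such a ring closure runs downhill, to the ammonium salt.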